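What has to happen in this step, `CC[C:4](=[CH2:5])[CH2:9][S@+:3](C)[CH-:6]C(=O)OC>>CC[C:4]([CH2:5][C@@H:6](C(=O)OC)[S:3]C)=[CH2:9]`, and how high is its barrier?

C5-C6 has to be made and C9-S3 has to be broken. As drawn, from left to right, this step is a [2,3]-sigmatropic rearrangement of an allylic sulfonium or ammonium ylide. The reactant `[CH2:5]=[C:4](CC)[CH2:9][S@+:3](C)[CH-:6]C(=O)OC` is neutral overall and has its two formal charges on neighbouring atoms: S3 carries the positive charge and C6 carries the negative one. S3 bears three carbon groups: a methyl group, C6 and the methylene carbon C9. It is drawn as a stereocentre. C6 bears one hydrogen and a methyl ester group. C9 is bonded to C4, which bears an ethyl group and a double bond to the terminal methylene carbon C5. In the product `[CH2:9]=[C:4](CC)[CH2:5][C@H:6]([S:3]C)C(=O)OC`, no formal charges remain: C4-C9 rises to a double bond, C5-C4 drops to a single bond, and C6, now the drawn stereocentre, bears a hydrogen, the ester group, S3 with its methyl group, and C5.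

Counted from the reactant at its lowest located minimum: electronic energies, gas phase, geometries from B3LYP-D3(BJ)/def2-SVP throughout. Between B3LYP-D3(BJ)/def2-SVP and B3LYP-D3(BJ)/def2-TZVP this step's barrier moves by +2.6 kcal/mol: from 8.7 kcal/mol to 11.3 kcal/mol. The moves of 67 steps computed alike in its class have the median +1.5 kcal/mol; eight of ten are found in the span from -0.1 kcal/mol to +2.3 kcal/mol: this step lies over the upper end of that span. Here the allowance outweighs the class's median move, +1.5 kcal/mol; the class's median added to the barrier at B3LYP-D3(BJ)/def2-SVP estimates the barrier at B3LYP-D3(BJ)/def2-TZVP for a next step computed alike, 1.6 kcal/mol being the allowance: in the class itself that held for eight of ten or more of the steps. Left as they are, this step's two barriers are 2.6 kcal/mol apart; adding the median gives 10.2 kcal/mol and leaves 1.1 kcal/mol: within the allowance; the allowance is the longer of the span's two sides from the median, so a step beyond the end nearer the median can still lie within the allowance. The 67 steps counted include this step.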